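Question: for the rearrangement `c1ccc(O[C@@H:6]([O:5][CH:2]=[CH2:4])[CH:9]=[CH2:8])cc1>>c1ccc(O/[CH:6]=[CH:9]/[CH2:8][CH2:4][CH:2]=[O:5])cc1`, what does "the barrier" mean, and how does its value depend on the kind of energy and on the level of theory?

The bond C4-C8 forms and the bond O5-C6 breaks. Around them the drawn bonds shift in the same step: C2-O5 rises to a double bond, C6-C9 rises to a double bond, C4-C2 drops to a single bond and C9-C8 drops to a single bond. The reactant `[CH2:4]=[CH:2][O:5][C@@H:6]([CH:9]=[CH2:8])Oc1ccccc1` is a single molecule, and so is the product `[O:5]=[CH:2][CH2:4][CH2:8]/[CH:9]=[CH:6]/Oc1ccccc1`, an aldehyde that keeps the phenoxy group on C6. At the transition state the reacting atoms form a ring of six atoms, and the optimised saddle point has the chair shape. There is one saddle point, then, but how high does it lie, and which of the possible numbers is meant by its height? How does the value respond to each thermal term, and how to a change of level on the same geometries?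

A convention comes before any number: barriers are counted from the reactant at its lowest located minimum; unless something else is named they are given in electronic energy, in the gas phase, at ωB97M-V/def2-TZVP//B3LYP-D3(BJ)/def2-SVP. In that convention the calculation gives a barrier in electronic energy above the reactant at its lowest located minimum at ωB97M-V/def2-TZVP//B3LYP-D3(BJ)/def2-SVP in the gas phase that comes to 31.6 kcal/mol.

Now the kind of energy, one term at a time. With the vibrational ground state included, the same saddle point shows a barrier in electronic energy with zero-point energy above the reactant at its lowest located minimum at ωB97M-V/def2-TZVP//B3LYP-D3(BJ)/def2-SVP in the gas phase that comes to 30.3 kcal/mol. The thermal terms of the enthalpy lead to a barrier in enthalpy above the reactant at its lowest located minimum at ωB97M-V/def2-TZVP//B3LYP-D3(BJ)/def2-SVP in the gas phase that comes to 29.9 kcal/mol. With the entropy added, the computed value is a barrier in free energy (harmonic, 1 atm) above the reactant at its lowest located minimum at ωB97M-V/def2-TZVP//B3LYP-D3(BJ)/def2-SVP in the gas phase that comes to 31.1 kcal/mol. As for the step from the bare energy to this kind, going from electronic energy to free energy (harmonic, 1 atm) at B3LYP-D3(BJ)/def2-SVP in the gas phase moves the barrier, counted from the reactant at its lowest located minimum, by 0.5 kcal/mol, which counts as about the same.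

The soft vibrations can be handled in another way. In the treatment after Grimme the entropy of every vibration is placed between that of a harmonic oscillator and that of a free rotor, nearer to the rotor the softer the vibration is, while zero-point energy and enthalpy remain harmonic. Treated so, the step has a barrier in free energy (low modes after Grimme, 1 atm) above the reactant at its lowest located minimum at ωB97M-V/def2-TZVP//B3LYP-D3(BJ)/def2-SVP in the gas phase that comes to 30.9 kcal/mol.

Next the level of theory, with the structures left untouched: with the saddle point and the minima on both sides kept as optimised at B3LYP-D3(BJ)/def2-SVP, the barrier in electronic energy above the reactant at its lowest located minimum in the gas phase comes to 24.4 kcal/mol at B3LYP-D3(BJ)/def2-SVP, 23.4 kcal/mol at B3LYP-D3(BJ)/6-31G(d), 32.0 kcal/mol at M06-2X/6-311+G(d,p), 32.7 kcal/mol at M06-2X/def2-TZVP and 31.6 kcal/mol at ωB97M-V/def2-TZVP. Against the level of the geometry itself, in electronic energy in the gas phase, the change from B3LYP-D3(BJ)/def2-SVP to B3LYP-D3(BJ)/6-31G(d)//B3LYP-D3(BJ)/def2-SVP moves the barrier, counted from the reactant at its lowest located minimum, by 1.0 kcal/mol, which counts as about the same. With the other functional, in electronic energy in the gas phase, the change from B3LYP-D3(BJ)/def2-SVP to M06-2X/6-311+G(d,p)//B3LYP-D3(BJ)/def2-SVP raises the barrier, counted from the reactant at its lowest located minimum, by 7.6 kcal/mol. With that functional's other basis, in electronic energy in the gas phase, the change from B3LYP-D3(BJ)/def2-SVP to M06-2X/def2-TZVP//B3LYP-D3(BJ)/def2-SVP raises the barrier, counted from the reactant at its lowest located minimum, by 8.4 kcal/mol.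

What remains is the standard state. For the free energy with the Grimme treatment, the answer to quote is a barrier in free energy (low modes after Grimme, 1 M) above the reactant at its lowest located minimum at ωB97M-V/def2-TZVP//B3LYP-D3(BJ)/def2-SVP in the gas phase that comes to 30.9 kcal/mol.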